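I look at `CC[CH:9]=[N+:4]=[N-:6].CN(C)[C:1]#[N:5]>>CC[C@@H:9]1[N:4]=[N:6][N:5]=[C:1]1N(C)C` and start with the bonds: C9-C1 forms and N6-N5 forms. No bond breaks outright as drawn. C9-N4 drops to a single bond. C1-N5 drops to a double bond. The new ring runs through C9, N4, N6, N5 and C1, which makes five atoms. C9 keeps its hydrogen and carries the ethyl group. C1 keeps the dimethylamino group. The formal charges on N4 and N6 are gone in the product. As drawn, from left to right, this step is a 1,3-dipolar cycloaddition of a diazo compound to a cyano group.

Now I have the atoms straight, and nothing yet on the energy. Three things are open. How high is the saddle point? Does that height stay the same when the structures stay and the energy method changes? Where does the step end?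

Height needs a convention, and I fix it now: unless something else is named, barriers are counted from the separated molecules and given in electronic energy, in the gas phase, at ωB97M-V/def2-TZVP//B3LYP-D3(BJ)/def2-SVP. The saddle point carries a barrier of 18.5 kcal/mol at ωB97M-V/def2-TZVP//B3LYP-D3(BJ)/def2-SVP in the gas phase, in electronic energy, above the separated molecules. I take that as my starting figure and keep the structures frozen for the next question.

Now the other levels on the same geometries. One set of structures, the saddle point and the minima on both sides as optimised at B3LYP-D3(BJ)/def2-SVP, gives a barrier in electronic energy above the separated molecules in the gas phase of 16.0 kcal/mol at B3LYP-D3(BJ)/def2-SVP, 20.6 kcal/mol at M06-2X/def2-TZVP, 18.7 kcal/mol at ωB97X-D/def2-SVP, 20.8 kcal/mol at ωB97X-D/def2-TZVP and 18.5 kcal/mol at ωB97M-V/def2-TZVP. Each of these deserves a comparison with the level that made the geometries, and I take them one at a time. From B3LYP-D3(BJ)/def2-SVP to ωB97X-D/def2-SVP//B3LYP-D3(BJ)/def2-SVP the barrier, counted from the separated molecules, rises by 2.7 kcal/mol; both barriers are in electronic energy in the gas phase. I move to the next one. From B3LYP-D3(BJ)/def2-SVP to ωB97X-D/def2-TZVP//B3LYP-D3(BJ)/def2-SVP the barrier, counted from the separated molecules, rises by 4.8 kcal/mol; both barriers are in electronic energy in the gas phase. One remains. From B3LYP-D3(BJ)/def2-SVP to M06-2X/def2-TZVP//B3LYP-D3(BJ)/def2-SVP the barrier, counted from the separated molecules, rises by 4.6 kcal/mol; both barriers are in electronic energy in the gas phase. I leave these shifts as they stand and give none of them a reason.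

My last question is where the step leads. The path has a reaction energy of -22.5 kcal/mol at ωB97M-V/def2-TZVP//B3LYP-D3(BJ)/def2-SVP in the gas phase, in electronic energy, between the minima at the two ends of the path. I also note a reaction energy of -17.7 kcal/mol at B3LYP-D3(BJ)/def2-SVP in the gas phase, in electronic energy, between the minima at the two ends of the path.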